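Question: for the hydrogen shift `F[C:7](=[CH2:5])/[CH:2]=[CH:8]\[CH3:3]>>F/[C:7]([CH3:5])=[CH:2]/[CH:8]=[CH2:3]`, describe how the bond changes run along the reaction path, where the transition state lies, and how high the barrier is.

Answer. One bond has to be made and one has to be broken: H3-C5 forms and H3-C3 breaks. The reactant `F[C:7](=[CH2:5])/[CH:2]=[CH:8]\[CH3:3]` carries H3 on the methyl carbon C3, which is attached to C8. C8 is doubly bonded to C2, C2 is singly bonded to C7, and C7 bears the fluorine and is doubly bonded to the methylene end C5. In the product `F/[C:7]([CH3:5])=[CH:2]/[CH:8]=[CH2:3]` the hydrogen stands on C5, which has turned into a methyl group on the fluorinated carbon, and C3 has turned into a methylene end. The carbon chain between the two termini has to be redrawn along with the transfer. C3-C8 rises to a double bond and C2-C7 rises to a double bond, whereas C8-C2 drops to a single bond and C7-C5 drops to a single bond. The fluorine stays on C7 throughout, and no bond to it is made or broken.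

The drawn structures leave three things open. Is the hydrogen released by C3 and taken up by C5 in the same motion, or in sequence? Where on the path does the transition state lie? How high is the barrier?

Two conventions are needed for following the path. For the bonding, by bond order is meant the Wiberg bond order in the IAO basis, by charge the IAO charge. For the energies, energies are given in electronic energy at B3LYP-D3(BJ)/def2-SVP in the gas phase, unless something else is named, and a barrier is counted from the minimum at the reactant end of the path.

The thing to look at on the reactant side of the path is the position of H3 between its two carbon partners, that is, its distance to the methyl carbon it sits on and its distance to the methylene end across the chain. In the calculation, at 26% of the stretch of the path in which the bonds change the electronic energy at B3LYP-D3(BJ)/def2-SVP in the gas phase is 23.1 kcal/mol above the minimum at the reactant end of the path, with H3-C5 at 1.79 Å (bond order 0.13), H3-C3 at 1.15 Å (0.81).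

The next place to inspect is the top of the profile, where the hydrogen is held between the two termini. Here the same two distances and bond orders tell how the hydrogen is shared: at 49% of that stretch the energy is 33.6 kcal/mol, with H3-C5 at 1.45 Å (bond order 0.46), H3-C3 at 1.44 Å (0.46). As for its location, judged by how far the bond changes have come, the transition state is central.

This top point fixes the height of the profile. The computed path has a barrier of 33.6 kcal/mol in electronic energy above the minimum at the reactant end of the path at B3LYP-D3(BJ)/def2-SVP in the gas phase. A single-point energy on the same geometries yields a barrier of 37.4 kcal/mol in electronic energy above the minimum at the reactant end of the path at ωB97M-V/def2-TZVP//B3LYP-D3(BJ)/def2-SVP in the gas phase.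

Beyond the top, the question is where H3 stands once the product end of the stretch is reached, and what the energy is there. The computed path shows that at 96% of the stretch of the path in which the bonds change the electronic energy at B3LYP-D3(BJ)/def2-SVP in the gas phase is 13.6 kcal/mol above the minimum at the reactant end of the path, with H3-C5 at 1.11 Å (bond order 0.89), H3-C3 at 2.03 Å (0.05).

There remains the question of sequence for the two bonds to the hydrogen. On this the analysis of the bond orders is plain: along the path H3-C3 and H3-C5 change together.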